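Bonds to make and break in `COC(=O)[C:3]1=[CH:6][C@@H:4]2C[C@@H](C(=O)C(F)(F)F)[C@H:1]1[O:2][C:7]2=O>>COC(=O)[C:3]1=[CH:1][C@H](C(=O)C(F)(F)F)C[CH:4]=[CH:6]1.O=[C:7]=[O:2]`: none to make between atoms that start apart, two to break, C4-C7 and C1-O2. As drawn, from left to right, this step is a retro-Diels-Alder loss of carbon dioxide from the bicyclic adduct of a 2-pyrone and an alkene.

The reactant `COC(=O)[C:3]1=[CH:6][C@@H:4]2C[C@@H](C(=O)C(F)(F)F)[C@H:1]1[O:2][C:7]2=O` is a bicycle: a six-membered carbon ring of C1, C3, C6, C4, a methylene and a ring carbon with one hydrogen, spanned between C1 and C4 by a two-atom bridge of O2 and C7. That bridge is a cyclic ester: C7 carries the carbonyl oxygen and is bonded to C4, and O2 is bonded to C1. C1 and C4 are the bridgehead carbons, each with one hydrogen. C3 carries the methyl ester group and is double-bonded to C6. The trifluoroacetyl group stands on the ring carbon next to C1, and the methylene is next to C4.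

With C4-C7 and C1-O2 broken, the bridge leaves as `O=[C:7]=[O:2]`, O2 and the carbonyl oxygen both on C7, and O2-C7 rises to a double bond. In the ring, C6-C3 drops to a single bond, while C3-C1 and C4-C6 each rise to a double bond. The product `COC(=O)[C:3]1=[CH:1][C@H](C(=O)C(F)(F)F)C[CH:4]=[CH:6]1` is a cyclohexadiene whose two double bonds, C3-C1 and C4-C6, are joined through C6-C3.

Barriers are told in electronic energy, at B3LYP-D3(BJ)/def2-SVP; a barrier is counted from the reactant at its lowest located minimum; nothing was optimised in a solvent model: the gas-phase geometries are kept, and the energy in such a model is computed on them as they are. This step's barrier is 31.9 kcal/mol in a conductor-like polarizable continuum model of acetonitrile and 32.1 kcal/mol in the SMD (solvation model based on density) continuum model of acetonitrile, and the shift is +0.2 kcal/mol. In the class as counted, 400 steps, the same change of model shifts the barrier by +0.3 kcal/mol in the median, and by +0.1 kcal/mol to +0.4 kcal/mol in eight of ten; this step is one of the counted; it lies within that span. When a further step of the class is taken up, the class's rule gives that step's barrier in the SMD model of acetonitrile as the one in the conductor-like model of acetonitrile plus 0.3 kcal/mol, in most cases within 0.2 kcal/mol (so far does the span reach from its median); the margin is on the shift alone, not on how true either model is; the margin of this class is larger than half of its median shift (0.2 kcal/mol against 0.3 kcal/mol): in eight of ten counted steps the barrier shifts the same way, by +0.1 kcal/mol at one end and +0.4 kcal/mol at the other. Worked through for this step, 31.9 kcal/mol plus 0.3 kcal/mol equals 32.2 kcal/mol; the barrier computed in the SMD model of acetonitrile is 32.1 kcal/mol; the gap, 0.1 kcal/mol, lies inside the margin; had nothing been added, 0.2 kcal/mol would lie between the two.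

How often such an estimate holds was counted on some computed cases of the class; for further cases it may hold less often.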